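Notes to self on a blind forecast and how it compares with the calculation. What the forecaster had to work with: the two drawn reactants, the drawn product, the list of bonds that change, and the method. What it did not have: any geometry, any energy, any bond order.

The structures are `[O-:6][N+:1]#[C:7]c1ccc(F)cc1` and `[CH2:3]=[C:5](C)Cl`, and they go to `C[C@:5]1(Cl)[CH2:3][O:6][N:1]=[C:7]1c1ccc(F)cc1`. For naming, partner A is `[O-:6][N+:1]#[C:7]c1ccc(F)cc1`, which bears N1, O6 and C7, and partner B is `[CH2:3]=[C:5](C)Cl`, which bears C3 and C5. Reading the drawings: C7 carries the fluorophenyl ring and sits next to N1, which bears O6. C5 carries a methyl group and a chlorine, and C3 is the methylene end. C7-C5 forms and O6-C3 forms, so a ring of five atoms closes: C7, N1, O6, C3, C5. No bond is marked as breaking.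

Now the reasoning from the structures alone. The forecaster pictured both new bonds being made in a single transition state. The forecaster reasoned that C7 arrives at the alkene carbon with two substituents, so the C7-C5 contact should be stretched. It reasoned that the two forming bonds would be of close length, and it expected C7-C5 to be the somewhat shorter one because carbon-carbon bonding should develop sooner than carbon-oxygen bonding. The forecaster thought that the chlorine and the fluorophenyl group each pull electrons a bit, so the alkene should be slightly deactivated and the barrier should be of middling height. The forecaster assumed that the complex of the two reactants is bound to some extent, and it counted the barrier from there. For the look of the transition state, the forecaster judged that the new bonds would be long and that both molecules would sit between their starting and final shapes, so it guessed central.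

Over to the computed path, geometry to start. At the saddle point the reacting atoms form a ring of five atoms, and the path runs in one stage. The optimised saddle point has C7-C5 at 2.22 Å at the transition state. On this distance, the forecast of 2.25 Å for C7-C5 came out 0.03 Å too long, which counts as a hit. The other new contact appears as O6-C3 at 2.19 Å. The forecast of 2.32 Å for O6-C3 came out 0.13 Å too long, which counts as a hit. For reference, the finished ring has C7-C5 at 1.52 Å at the product end of the path and O6-C3 at 1.43 Å.

Next question: how high is the climb? Convention for my own later reading: barriers are counted from the complex of the two partners; unless something else is named they are given in electronic energy, in the gas phase, at ωB97M-V/def2-TZVP//B3LYP-D3(BJ)/def2-SVP. The calculation gives a barrier in electronic energy above the complex of the two partners at ωB97M-V/def2-TZVP//B3LYP-D3(BJ)/def2-SVP in the gas phase that comes to 23.8 kcal/mol. Set against that number, the blind forecast of 14.0 kcal/mol for the barrier in electronic energy above the complex of the two partners at ωB97M-V/def2-TZVP//B3LYP-D3(BJ)/def2-SVP in the gas phase came out 9.8 kcal/mol too low. The other end of the path comes with a reaction energy of -40.6 kcal/mol in electronic energy between the minima at the two ends of the path at ωB97M-V/def2-TZVP//B3LYP-D3(BJ)/def2-SVP in the gas phase.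

Then bonding at the saddle point. A note on definitions: charges are IAO charges and bond orders are Wiberg bond orders in the IAO basis, at B3LYP-D3(BJ)/def2-SVP. For the two new bonds, the bond order of C7-C5 at the transition state, 0.31, and that of O6-C3, 0.28, are about the same. The bonds that give up order show a C7-N1 bond order of 2.05 at the transition state, a C5-C3 bond order of 1.59 and an O6-N1 bond order of 1.39. Charge passed between the molecules is worth writing down too: I find a net charge of -0.02 e on partner A at the transition state and a net charge of 0.02 e on partner B at the transition state. The analysis also returns a synchronicity of 0.97 at the transition state.

Last item, how far along the saddle point sits. In terms of progress, on average the two forming bonds stand at 30% of their change in bond order at the transition state. Regarding its place on the path, the blind forecast that the transition state would be central does not hold: this is an early transition state.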